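On the reactant side stand a furan that bears a methoxy group next to the ring oxygen and an aldehyde whose formyl carbon is joined to a methyl ester group: `CO[c:3]1o[cH:4][cH:8][cH:1]1.COC(=O)[CH:7]=[O:9]>>COC(=O)[C@H:7]1[C@H:4]2O[C@:3](OC)([CH:1]=[CH:8]2)[O:9]1`. Two bonds form, C4-C7 and C3-O9, and the product is a bicyclic orthoester that keeps the ester group.

As for the starting point of the computed path, the reactant end of the path is one complex in which the two partners lie side by side.

In e, and in the order reactant end of the path, transition state, product end, the labelled atoms bear these IAO charges, at B3LYP-D3(BJ)/def2-SVP: C4 -0.02, 0.03, 0.07; C8 -0.18, -0.13, -0.16; C1 -0.25, -0.18, -0.15; C3 0.38, 0.49, 0.55; C7 0.21, 0.09, 0.03; O9 -0.35, -0.53, -0.42.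

O9 is the oxygen of the aldehyde group, drawn with a double bond to C7, and in the product it is a ring oxygen between C7 and C3. In the calculation, O9 is more negative at the transition state than at either end of the path: by 0.18 e than at the reactant end, by 0.11 e than at the product end.

C3 is the furan carbon that carries the methoxy group and is bonded to the ring oxygen; in the product it holds three oxygen atoms. By the computed charges, the largest shift toward positive charge among the labelled atoms on the way to the transition state is C3's: 0.11 e.

Once more in the order reactant end of the path, transition state, product end, the bonds that change have these Wiberg orders (IAO basis, at B3LYP-D3(BJ)/def2-SVP): C4-C7 0.04, 0.60, 0.92; C3-O9 0.02, 0.27, 0.84; C8-C1 1.27, 1.64, 1.90; C4-C8 1.61, 1.17, 1.00; C1-C3 1.51, 1.17, 0.96; C7-O9 1.90, 1.35, 0.98.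

C4 is the furan carbon on the other side of the ring oxygen, with one hydrogen, and C7 is the formyl carbon beside the ester group. Of the two new bonds, at the transition state C4-C7, which forms, has gone through 64% of its change in bond order, the most among the bonds that form or break, and C3-O9, which forms, through 30%, the least.

In the mode that belongs to the single imaginary frequency of 368i cm-1 at the transition state, C4-C7 has the largest share of the stretching of the two forming bonds: 64%.

Added up over the changing bonds that end at one atom, the Wiberg orders at the reactant end of the path, at the transition state and at the product end come to: O9 (C3-O9 and C7-O9): 1.92, 1.62, 1.82, lowest at the transition state; C3 (C3-O9 and C1-C3): 1.53, 1.44, 1.80, at the transition state neither lowest nor highest by as much as 0.10.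

Of every 100 labelled atoms, in the steps computed for this set as this one was, that have two or more changing bonds and are more negative at the transition state than at either end of the path, the sum of these bonds' orders is lowest at the transition state, by 0.10 or more against both ends, in 95, neither lowest nor highest by that much in 5, and highest in 0; O9 is one of the 95 with the lowest sum at the transition state.

For the furan and the aldehyde the calculation gives a barrier in electronic energy above the separated molecules at ωB97M-V/def2-TZVP//B3LYP-D3(BJ)/def2-SVP in the gas phase that comes to 7.0 kcal/mol.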